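I start at the reactant end, with every bond still as drawn. The molecule is `COC(=O)[C@@H:5]([CH3:7])[S@:1](C)=[O:2]`. I read it atom by atom. S1 carries a methyl group, the oxygen O2 and the carbon C5. C5 carries the ester group and the methyl carbon C7. H7 is one of the hydrogens on C7.

Now the products: `COC(=O)[CH:5]=[CH2:7]` and `C[S:1][OH:2]`. I compare the two sides. H7 ends up on O2, so H7-O2 forms. H7-C7 breaks. C5-S1 breaks as well, and that splits the molecule into two. C7-C5 rises to a double bond, and S1-O2 drops to a single bond. One bond forms, two break. In the transition state, the ester carbonyl group is s-cis to the forming C7-C5 double bond.

What is open? Where on the path does the transition state lie? Does the hydrogen leave C7 as it arrives at O2, or are these separate events? How high is the climb?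

I need conventions before I look at anything. For the bonds, by bond order is meant the Wiberg bond order in the IAO basis, by charge the IAO charge. For the energies, what follows is electronic energy at B3LYP-D3(BJ)/def2-SVP in the gas phase wherever nothing else is named, with each barrier counted from the minimum at the reactant end of the path.

I take a point near the start of the stretch and look at where H7 stands between its two partners, and at the sulfur-carbon link. There, 3% into the stretch of the path in which the bonds change, the electronic energy at B3LYP-D3(BJ)/def2-SVP in the gas phase stands at 3.9 kcal/mol above the minimum at the reactant end of the path; H7-O2 is 2.02 Å long (bond order 0.05), H7-C7 is 1.11 Å long (0.90), C5-S1 is 2.02 Å long (0.71).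

Next I want the top of the path. I ask where it lies. In the calculation the transition state comes at 56% of the stretch of the path in which the bonds change. I look at the same three bonds at that place: 56% into the stretch of the path in which the bonds change, the electronic energy at B3LYP-D3(BJ)/def2-SVP in the gas phase stands at 18.5 kcal/mol above the minimum at the reactant end of the path; H7-O2 is 1.30 Å long (bond order 0.39), H7-C7 is 1.31 Å long (0.49), C5-S1 is 2.52 Å long (0.33).

That settles the height along the path. The climb comes out as an 18.5 kcal/mol barrier in electronic energy above the minimum at the reactant end of the path at B3LYP-D3(BJ)/def2-SVP in the gas phase. A second level on the same geometry yields a 32.7 kcal/mol barrier in electronic energy above the minimum at the reactant end of the path at ωB97M-V/def2-TZVP//B3LYP-D3(BJ)/def2-SVP in the gas phase. I keep both numbers side by side and move on.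

Now the hydrogen. It has one bond to give up and one to make. I ask how these two changes are timed. The computed bond orders say that along the path H7-C7 and H7-O2 change together. I ask about the top as well, and there at the transition state, H7-C7 and H7-O2 are about equally far along.

Does the path show any pause on the way? The computed answer is that along the path the bonds change in one stage.

What remains is the far end. I look at whether the former H7 now sits on O2, and at how far apart the two fragments stand at the old link between sulfur and carbon. At the product end, 100% into the stretch of the path in which the bonds change, the electronic energy at B3LYP-D3(BJ)/def2-SVP in the gas phase stands at 5.0 kcal/mol above the minimum at the reactant end of the path; H7-O2 is 0.99 Å long (bond order 0.80), H7-C7 is 1.93 Å long (0.07), C5-S1 is 2.88 Å long (0.07).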